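A forecaster who sees only the structures starts from the drawn change: `COC(=O)C[C:5]#[N+:8][S-:7].C[C:6]#[C:9]C=O>>COC(=O)C[c:5]1[n:8][s:7][c:9](C=O)[c:6]1C`.

As drawn, from left to right, this step is a 1,3-dipolar cycloaddition of a nitrile sulfide to an alkyne.

Partner A is `COC(=O)C[C:5]#[N+:8][S-:7]`, which bears C5, S7 and N8, and partner B is `C[C:6]#[C:9]C=O`, which bears C6 and C9. On partner A, C5 carries a methylene arm that ends in the ester group. On partner B, C6 carries a methyl group and C9 carries the aldehyde. Both C5-N8 and C6-C9 are drawn as triple bonds. The new bonds are C5-C6 and S7-C9. The product as drawn holds a five-membered ring.

The forecaster reasoned that the aldehyde on C9 should make the alkyne a good acceptor. The forecaster judged the nitrile sulfide to be a reactive dipole with a large, polarisable sulfur end. Both features were expected to keep the barrier above the complex of the partners down. The forecaster reasoned that sulfur should carry the larger occupied-orbital coefficient and, mistakenly, that C9 should carry the larger empty one, which in this alkyne lies on C6, the carbon β to the aldehyde. The forecaster pictured the sulfur-carbon contact starting at long range, through a weak and diffuse interaction. The forecaster argued that two first-row carbon atoms would have to approach more closely before they could contribute. C5-C6 should therefore stand nearer its final length than S7-C9 at the transition state. The forecaster concluded that the transition state should be early, reached before much of the new bonding is built.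

The calculation locates a saddle point with a single imaginary frequency of 298i cm-1, and the path runs in one stage. The first question there is the contact between the two carbon ends. The optimised structure has a C5-C6 distance of 2.50 Å at the transition state; the forecast of 2.25 Å for C5-C6 is 0.25 Å shorter than the calculated value. At the sulfur end, the same structure has an S7-C9 distance of 2.62 Å. The forecast of 2.55 Å for S7-C9 is 0.07 Å shorter than the calculated value and counts as a hit. For comparison, the closed ring has a C5-C6 distance of 1.44 Å at the product end of the path and an S7-C9 distance of 1.74 Å. The guess that C5-C6 would stand nearer its final length than S7-C9 at the transition state does not hold. Of the stretching of the two forming bonds in the imaginary mode, C5-C6 makes up 76%.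

Distances alone leave open how much bonding exists at the saddle point, and bond orders speak to that. Here bond orders are Wiberg bond orders in the IAO basis and charges are IAO charges, at B3LYP-D3(BJ)/def2-SVP. The two contacts show a C5-C6 bond order of 0.17 at the transition state and an S7-C9 bond order of 0.21, while the bonds drawn as triple in the partners stand at a C5-N8 bond order of 2.23 and a C6-C9 bond order of 2.48. In terms of progress, C5-C6 has made 14% of its change in bond order, and S7-C9 has made 18% of its change in bond order. On average the two forming bonds stand at 16% of their change in bond order. As for the position of the saddle point, the blind forecast that the transition state would be early holds: the saddle point is early.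

Electrons are the next matter. Between the partners, partner A has given up 0.09 e of charge at the transition state, and partner B has taken up 0.09 e of charge at the transition state. On the sulfur atom itself, the calculation has a charge of -0.12 e on S7 at the reactant end of the path and a charge of 0.09 e on S7 at the transition state.

The energies remain. For all that comes now, the level is ωB97M-V/def2-TZVP//B3LYP-D3(BJ)/def2-SVP in the gas phase and the energies are given in electronic energy with zero-point energy, unless something else is named; a barrier is counted from the complex of the two partners. The frontier orbitals of the two partners pair up in two ways. The gap from the HOMO of partner A to the LUMO of partner B at B3LYP-D3(BJ)/def2-SVP, 4.0 eV, is smaller than the gap from the HOMO of partner B to the LUMO of partner A at B3LYP-D3(BJ)/def2-SVP, 6.8 eV. Reaching the geometry of the saddle point has its price in distortion. The electronic distortion energy of partner B at B3LYP-D3(BJ)/def2-SVP in the gas phase, 8.3 kcal/mol, is smaller than that of partner A, 11.8 kcal/mol. Set against this cost stands an electronic interaction energy of -15.8 kcal/mol between the two distorted partners at the transition state at B3LYP-D3(BJ)/def2-SVP in the gas phase. The closure of the ring comes with a -76.8 kcal/mol reaction energy in electronic energy with zero-point energy between the minima at the two ends of the path at ωB97M-V/def2-TZVP//B3LYP-D3(BJ)/def2-SVP in the gas phase. The climb from the separated molecules comes out as a barrier of 4.4 kcal/mol in electronic energy above the separated molecules at B3LYP-D3(BJ)/def2-SVP in the gas phase. Counted from the complex, the step has a barrier of 19.8 kcal/mol in electronic energy with zero-point energy above the complex of the two partners at ωB97M-V/def2-TZVP//B3LYP-D3(BJ)/def2-SVP in the gas phase. The blind forecast of 12.0 kcal/mol for the barrier in electronic energy with zero-point energy above the complex of the two partners at ωB97M-V/def2-TZVP//B3LYP-D3(BJ)/def2-SVP in the gas phase lies 7.8 kcal/mol under the calculated value.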